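When `C[C@H]1C=C(C2CCCC2)CS1(=O)=O` loses `O=S=O`, what barrier stands before each of the two possible geometries of the new alkene?

What does the starting structure hold? Its ring has five atoms, one sulfur and four carbons, and the sulfur carries two oxygens. With labels on the reacting atoms it reads `C[C@H:6]1[CH:9]=[C:1](C2CCCC2)[CH2:2][S:8]1(=O)=O`. One neighbour of S8 is C6, a stereocentre that bears a methyl group and a hydrogen. The other neighbour is C2, a methylene. The remaining two ring atoms, C9 and C1, share the ring double bond, and C1 also carries a cyclopentyl ring.

Which bonds change? C6-S8 breaks and C2-S8 breaks, the ring opens, and the sulfur leaves with both its oxygens. Within the carbon chain, C6-C9 rises to a double bond, C1-C2 rises to a double bond, and C9-C1 drops to a single bond. Two bonds break, none forms, and three others change their order.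

Where, then, is the fork? The list of bonds is the same on both paths, and the difference lies in the geometry of the new double bond at C6-C9. With the methyl group on C6 and C1 on the same side of that bond, the reaction is the Z-alkene path, `C[C@H:6]1[CH:9]=[C:1](C2CCCC2)[CH2:2][S:8]1(=O)=O>>C/[CH:6]=[CH:9]\[C:1](C1CCCC1)=[CH2:2].O=[S:8]=O`, and its product is `C=C(/C=C\C)C1CCCC1`. With these two groups on opposite sides, it is the E-alkene path, `C[C@H:6]1[CH:9]=[C:1](C2CCCC2)[CH2:2][S:8]1(=O)=O>>C/[CH:6]=[CH:9]/[C:1](C1CCCC1)=[CH2:2].O=[S:8]=O`, and its product is `C=C(/C=C/C)C1CCCC1`.

Three questions stand open, and the first needs a measure. By bond order is meant the Wiberg bond order in the IAO basis, at B3LYP-D3(BJ)/def2-SVP. How far have the breaking bonds come at each transition state? What barrier does each path have? And in what do the two transition states differ?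

Where do the two saddle points stand on the way from the ring to the products? The transition state is central in both paths. How far has C2-S8 come at each of them? On the Z-alkene path, C2-S8 has covered 50% of the way to its product bond order at the Z-alkene transition state. On the E-alkene path, C2-S8 has covered 42% of the way to its product bond order at the E-alkene transition state.

How high is each barrier? The level is ωB97M-V/def2-TZVP//B3LYP-D3(BJ)/def2-SVP in the gas phase and the energies are given in electronic energy, unless something else is named; a barrier is counted from the reactant at its lowest located minimum. For the two paths, going from the E-alkene path to the Z-alkene path raises the barrier in electronic energy above the reactant at its lowest located minimum at ωB97M-V/def2-TZVP//B3LYP-D3(BJ)/def2-SVP in the gas phase by 6.1 kcal/mol, from 33.3 kcal/mol to 39.4 kcal/mol. What does that gap say about the fork? The E-alkene path is favoured over the Z-alkene path, of the paths computed.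

What sets the two transition states apart? Start with what they share: the two paths are about the same in the mean share of their change in bond order that the two breaking bonds have made and the share of its change in bond order that C6-S8 has made, all at the transition state. And the balance between the two breaking bonds? The synchronicity at the Z-alkene transition state, 0.89, is larger than that at the E-alkene transition state, 0.79. On the E-alkene path, which of the two has come further? C6-S8 is further along than C2-S8 at the E-alkene transition state.

What of the two sides of the reaction, once the alkene and the sulfur fragment have separated? The reaction energy in electronic energy between the separate, relaxed molecules of the two sides at ωB97M-V/def2-TZVP//B3LYP-D3(BJ)/def2-SVP in the gas phase on the Z-alkene path, 21.8 kcal/mol, is higher than that on the E-alkene path, 19.6 kcal/mol.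

And the barriers at the level of the geometries? The barrier in electronic energy above the reactant at its lowest located minimum at B3LYP-D3(BJ)/def2-SVP in the gas phase on the Z-alkene path, 23.6 kcal/mol, is higher than that on the E-alkene path, 18.7 kcal/mol.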